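The question is how high the barrier is for the step below and what its transition state looks like. The forecaster could see the structures, the bonds that change, the level and the medium. It could see no number of the calculation.

The step as drawn is `COC(=O)[c:8]1[n:6][n:5][n:4](-c2cc(F)cc(F)c2)[n:2]1>>COC(=O)[C:8]#[N+:2][N-:4]c1cc(F)cc(F)c1.[N:6]#[N:5]`. As drawn, from left to right, this step is a loss of dinitrogen from a 2,5-disubstituted tetrazole to a nitrile imine. The reactant is a five-membered ring. Going round it, C8 is bonded to N6, N6 to N5, N5 to N4, N4 to N2 and N2 back to C8. The ester group stands on C8 and the difluorophenyl group on N4. C8-N6 and N4-N5 break in this step. N5 and N6 stay bonded to each other and leave as dinitrogen. C8, N2 and N4 stay linked as a chain, with the ester group at one end and the difluorophenyl group at the other.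

The forecaster reasoned that the ring would lose its cyclic delocalization in this step. It reasoned that a bent, charge-separated nitrile imine would have to be created as well. The forecaster argued that the step should therefore be uphill on the electronic surface, even with dinitrogen as the leaving fragment. It mistakenly expected the ester group on C8 to spread the positive pole, though an ester is an electron acceptor that spreads negative charge, and it expected the difluorophenyl group on N4 to accept density from the terminal nitrogen. It judged that both groups should lower the barrier only modestly, and that the loss of the ring should remain the main cost. The forecaster concluded that these costs would set the height of the barrier. The forecaster reasoned that an endothermic step should have a transition state resembling the products. It expected both breaking bonds to be stretched at that point, with N4-N5 the shorter of the two. It concluded that the transition state would be late.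

Energies come now. Barriers are counted from the reactant at its lowest located minimum; unless something else is named they are given in electronic energy, in the gas phase, at ωB97M-V/def2-TZVP//B3LYP-D3(BJ)/def2-SVP. How high is the barrier? In the calculation, keeping the structures of the saddle point and of the minima on both sides as B3LYP-D3(BJ)/def2-SVP gave them, the barrier in electronic energy above the reactant at its lowest located minimum in the gas phase is 34.3 kcal/mol at B3LYP-D3(BJ)/def2-SVP, 34.6 kcal/mol at B3LYP/6-31G(d), 40.9 kcal/mol at M06-2X/6-311+G(d,p), 41.0 kcal/mol at PBE0-D3(BJ)/def2-TZVP and 42.9 kcal/mol at ωB97M-V/def2-TZVP. The blind forecast of 40.0 kcal/mol for the barrier in electronic energy above the reactant at its lowest located minimum at ωB97M-V/def2-TZVP//B3LYP-D3(BJ)/def2-SVP in the gas phase lies 2.9 kcal/mol under the calculated value. Beside that barrier stands a reaction energy in electronic energy between the separate, relaxed molecules of the two sides at ωB97M-V/def2-TZVP//B3LYP-D3(BJ)/def2-SVP in the gas phase that comes to 18.4 kcal/mol.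

What stands at the top of the path? The calculation locates a saddle point with a single imaginary frequency of 426i cm-1. Of the stretching of the two breaking bonds in the imaginary mode, C8-N6 makes up 95%.

How long are the breaking bonds there? For the carbon-nitrogen bond, the path starts with C8-N6 measuring 1.36 Å at the reactant end of the path and reaches C8-N6 measuring 1.79 Å at the transition state. The forecast of 2.02 Å for C8-N6 is 0.23 Å longer than the calculated value. For the nitrogen-nitrogen bond, the path starts with N4-N5 measuring 1.34 Å at the reactant end of the path and reaches N4-N5 measuring 2.37 Å at the transition state. The forecast of 1.88 Å for N4-N5 is 0.49 Å shorter than the calculated value.

Bond orders and charges describe the same point. The charges are IAO charges and the bond orders are of Wiberg's kind, in the IAO basis, at B3LYP-D3(BJ)/def2-SVP. The bond order of C8-N6 at the transition state, 0.49, is larger than that of N4-N5, 0.20. Two further bonds belong to the step, and the calculation has a bond order of 1.80 for C8-N2 at the transition state and a bond order of 2.65 for N5-N6. The two nitrogens that leave start with N6 with a charge of -0.17 e at the reactant end of the path and N5 with a charge of -0.09 e. Then come N6 with a charge of 0.02 e at the transition state and N5 with a charge of 0.01 e.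

How does the path run? The path runs in two stages through a single transition state, with no minimum between them. Along the path C8-N6 lags behind N4-N5. How far have the breaking bonds come? C8-N6 stands at 63% of its change in bond order at the transition state, and N4-N5 stands at 84% of its change in bond order. On average the two breaking bonds stand at 73% of their change in bond order. The blind forecast that the transition state would be late holds: the saddle point is late.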